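`COC(=O)[C:8]1=[C:5](c2ccc(C#N)cc2)[CH2:6][C:3](=O)[O:9][CH2:7]1`

The reactant is a six-membered ring with one oxygen atom in it. Its one carbon-carbon double bond joins C8 and C5. C8 bears the methyl ester group, and C5 bears a phenyl ring with a cyano group opposite its point of attachment. Next to C5 stands the methylene carbon C6, which is bonded to the carbonyl carbon C3; next to C8 stands the methylene carbon C7, which is bonded to the ring oxygen O9. O9 and C3 are bonded to each other and close the ring. Each substituent thus sits one bond away from a methylene carbon.

The step is drawn as `COC(=O)[C:8]1=[C:5](c2ccc(C#N)cc2)[CH2:6][C:3](=O)[O:9][CH2:7]1>>COC(=O)[C:8]([C:5](c1ccc(C#N)cc1)=[CH2:6])=[CH2:7].O=[C:3]=[O:9]`. As drawn, from left to right, this step is a retro-hetero-Diels-Alder loss of carbon dioxide from a 3,6-dihydro-2-pyranone to a diene. As drawn, two bonds break, C6-C3 and C7-O9. C3 and O9 depart with the carbonyl oxygen as carbon dioxide, `O=[C:3]=[O:9]`. C6, C5, C8 and C7 stay linked in that sequence as the diene `[CH2:7]=[C:8]([C:5](=[CH2:6])c1ccc(C#N)cc1)C(=O)OC`, which keeps both substituents. C6-C5 rises to a double bond, C8-C7 rises to a double bond, C5-C8 drops to a single bond, and O9-C3 rises to a double bond. The drawing leaves two matters open: how high the path runs, and how the two breaking bonds relate to each other in time.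

Two conventions apply to what comes next. Barriers are counted from the minimum at the reactant end of the path; unless something else is named they are given in electronic energy, in the gas phase, at B3LYP-D3(BJ)/def2-SVP. The bond orders are of Wiberg's kind, in the IAO basis.

The atoms to look at are C6, C3, C7 and O9: in the calculation, at 27% of the stretch of the path in which the bonds change the electronic energy at B3LYP-D3(BJ)/def2-SVP in the gas phase is 28.5 kcal/mol above the minimum at the reactant end of the path, with C6-C3 at 1.58 Å (bond order 0.87), C7-O9 at 1.92 Å (0.63). Where does the transition state lie? The transition state comes at 54% of the stretch of the path in which the bonds change. How high is it? The computed path has a barrier in electronic energy above the minimum at the reactant end of the path at B3LYP-D3(BJ)/def2-SVP in the gas phase that comes to 38.2 kcal/mol. Beside it stands a barrier in electronic energy above the minimum at the reactant end of the path at ωB97M-V/def2-TZVP//B3LYP-D3(BJ)/def2-SVP in the gas phase that comes to 44.1 kcal/mol. How far have the bond changes come at that point? Judged by how far the bond changes have come at the transition state, 56% on average (under 40% early, over 60% late), the transition state is central; the per cent of the stretch says where it lies on the way, which is another measure.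

The path runs in one stage. Do C6-C3 and C7-O9 change together, or one after the other? Along the path C6-C3 lags behind C7-O9. In the calculation, C7-O9 is half changed at 40% of the stretch of the path in which the bonds change, while C6-C3 is half changed at 60% of that stretch.

For C6-C3 and C7-O9 once more, the optimised path shows that at 76% of the stretch of the path in which the bonds change the electronic energy at B3LYP-D3(BJ)/def2-SVP in the gas phase is 30.9 kcal/mol above the minimum at the reactant end of the path, with C6-C3 at 2.08 Å (bond order 0.25), C7-O9 at 2.35 Å (0.08). At 76% of that stretch the path is not yet at its end: the energy there lies 34.9 kcal/mol above the minimum at the product end of the path. Overall the step has a -4.0 kcal/mol reaction energy in electronic energy between the minima at the two ends of the path at B3LYP-D3(BJ)/def2-SVP in the gas phase.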